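You asked: in this chain of double bonds, where can a hydrogen of the methyl end go, and how high is the barrier on each route?

Let us begin with what the drawing itself tells us, here with its atoms labelled: `NC(=O)[C:4](=[CH2:6])/[CH:2]=[CH:8]\[CH:11]=[CH:9]/[CH3:5]`. The amide group sits on C4, and C4 also bears the methylene end, C6, through a double bond. A single bond joins C4 to C2, and C2 is doubly bonded to C8. C8 is singly bonded to C11, C11 is doubly bonded to C9, and C9 carries the methyl carbon C5. One of the hydrogens on C5 is named H5, and that is the atom to watch. The amide group thus stands near one end of the chain and the methyl group at the other, with two of the three double bonds between them.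

Now the fork. Both routes break the same bond, H5-C5, and they differ in where H5 lands. One route is the one-seven hydrogen shift: `NC(=O)[C:4](=[CH2:6])/[CH:2]=[CH:8]\[CH:11]=[CH:9]/[CH3:5]>>NC(=O)/[C:4]([CH3:6])=[CH:2]/[CH:8]=[CH:11]\[CH:9]=[CH2:5]`. There H5-C6 forms and H5-C5 breaks. Along the chain, C5-C9, C11-C8 and C2-C4 each rise to a double bond, while C9-C11, C8-C2 and C4-C6 each drop to a single bond. In the product, C4 carries the amide group, a methyl group made from C6, and a double bond to C2.

The other route is the one-five hydrogen shift: `C=C(C(N)=O)/[CH:2]=[CH:8]\[CH:11]=[CH:9]/[CH3:5]>>C=C(C(N)=O)[CH2:2]/[CH:8]=[CH:11]\[CH:9]=[CH2:5]`. Here H5-C2 forms and H5-C5 breaks. C5-C9 and C11-C8 each rise to a double bond, and C9-C11 and C8-C2 each drop to a single bond. C2 ends up as a saturated carbon, and the methylene end and the amide group stay as drawn. Both routes start from one and the same reactant, so their barriers can be set side by side.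

The forecaster reasoned from these structures that the two Z double bonds would curl the chain and bring C5 toward C6. It reasoned that a loop through all three double bonds would be flexible. The forecaster argued that the amide group should stay in conjugation on the one-seven path and should help its transition state. The forecaster reasoned that the saturated C2 would cut the new double bonds off from the amide group on the one-five path. It judged that this transition state would gain little from the amide group. The forecaster expected that the one-seven shift would have the lower barrier. The forecaster guessed a size for the gap as well.

Unless something else is named, an energy here is an electronic energy at ωB97M-V/def2-TZVP on geometries from B3LYP-D3(BJ)/def2-SVP in the gas phase and a barrier is counted from the reactant at its lowest located minimum. The blind forecast that the one-seven hydrogen shift to EZ-alkenes path would have the lower barrier holds: the barrier in electronic energy above the reactant at its lowest located minimum at ωB97M-V/def2-TZVP//B3LYP-D3(BJ)/def2-SVP in the gas phase on the one-five hydrogen shift to Z-alkene path, 40.3 kcal/mol, is higher than that on the one-seven hydrogen shift to EZ-alkenes path, 25.4 kcal/mol. As for the margin, the blind forecast of 9.0 kcal/mol for the gap by which the one-seven hydrogen shift to EZ-alkenes path would lie below the other, both barriers taken in electronic energy above the reactant at its lowest located minimum at ωB97M-V/def2-TZVP//B3LYP-D3(BJ)/def2-SVP in the gas phase, came out 5.9 kcal/mol too small.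

With both barriers in view, the one-seven hydrogen shift to EZ-alkenes path is favoured over the one-five hydrogen shift to Z-alkene path, of the paths computed. Measured between the two saddle points, the barrier in electronic energy above the reactant at its lowest located minimum at ωB97M-V/def2-TZVP//B3LYP-D3(BJ)/def2-SVP in the gas phase of the one-five hydrogen shift to Z-alkene path lies 14.9 kcal/mol above that of the one-seven hydrogen shift to EZ-alkenes path.

Next, what do the two transition states look like? Bond orders are Wiberg bond orders in the IAO basis and charges are IAO charges, at B3LYP-D3(BJ)/def2-SVP. Take the new bond on the one-seven path: H5-C6 has made 49% of its change in bond order at the transition state of the one-seven hydrogen shift to EZ-alkenes path. Setting it beside the bond that breaks, at the transition state of the one-seven hydrogen shift to EZ-alkenes path, H5-C5 and H5-C6 are about equally far along. Turn now to the new bond on the one-five path: H5-C2 has made 47% of its change in bond order at the transition state of the one-five hydrogen shift to Z-alkene path. The same two-bond question gets this answer: at the transition state of the one-five hydrogen shift to Z-alkene path, H5-C5 and H5-C2 are about equally far along. The transition state is central in both paths.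

And the carbon that H5 leaves? The two paths are about the same in the share of its change in bond order that H5-C5 has made, the charge on H5 and the charge on C5, all at the transition state.

The paths part at the carbon that receives H5. The receiving carbon on the one-seven path shows -0.31 e on C6 at the transition state of the one-seven hydrogen shift to EZ-alkenes path, and the one on the one-five path shows -0.21 e on C2 at the transition state of the one-five hydrogen shift to Z-alkene path.

Then come the products at the far end of each route. The reaction energy in electronic energy between the reactant and the product, each at its lowest located minimum at ωB97M-V/def2-TZVP//B3LYP-D3(BJ)/def2-SVP in the gas phase on the one-seven hydrogen shift to EZ-alkenes path, -3.4 kcal/mol, is lower than that on the one-five hydrogen shift to Z-alkene path, 1.6 kcal/mol.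

Last comes a second reading of the barriers, where the barrier in electronic energy above the reactant at its lowest located minimum at B3LYP-D3(BJ)/def2-SVP in the gas phase on the one-five hydrogen shift to Z-alkene path, 37.6 kcal/mol, is higher than that on the one-seven hydrogen shift to EZ-alkenes path, 18.1 kcal/mol.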